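Frontier orbitals before anything else, with the cast named: partner A is `[CH2:7]=[O+:4][O-:8]`, which bears O4, C7 and O8, and partner B is `[OH:2]CC(C(F)(F)F)C(F)(F)F`, which bears O2 and H2. Partner A has the HOMO of partner A at -6.7 eV at B3LYP-D3(BJ)/def2-SVP and the LUMO of partner A at -2.6 eV at B3LYP-D3(BJ)/def2-SVP. Partner B has the HOMO of partner B at -8.1 eV at B3LYP-D3(BJ)/def2-SVP and the LUMO of partner B at 0.9 eV at B3LYP-D3(BJ)/def2-SVP. Pairing the filled orbital of one molecule with the empty orbital of the other, the gap from the HOMO of partner B to the LUMO of partner A at B3LYP-D3(BJ)/def2-SVP, 5.5 eV, is smaller than the gap from the HOMO of partner A to the LUMO of partner B at B3LYP-D3(BJ)/def2-SVP, 7.6 eV.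

Now the drawing: `[CH2:7]=[O+:4][O-:8].FC(F)(F)C(C[OH:2])C(F)(F)F>>FC(F)(F)C(C[O:2][CH2:7][O:4][OH:8])C(F)(F)F`. As drawn, from left to right, this step is an addition of the O-H bond of a single water or alcohol molecule across a carbonyl oxide, computed in the gas phase. Reading the structures, C7-O2 forms, O8-H2 forms and O2-H2 breaks. C7-O4 drops to a single bond. O2 sits on a methylene carbon, and the next carbon along bears two trifluoromethyl groups. The chain C7, O4, O8 stays connected in the product, which ends with the former H2 on O8.

Open questions for later me: how long are the reacting bonds at the transition state? Do the two bonds to H2 move as a pair? Where on the path does the saddle point lie? Which partner gives electrons? What does it cost to bend each partner into shape, and how high is the barrier?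

The charges are IAO charges and the bond orders are of Wiberg's kind, in the IAO basis, at B3LYP-D3(BJ)/def2-SVP. The saddle point shows lengths of 2.07 Å for C7-O2 and 1.42 Å for O8-H2 and 1.09 Å for O2-H2 at the transition state. For the hydrogen in transit, along the path O8-H2 and O2-H2 change together, and O8-H2 and O2-H2 are about equally far along at the transition state. The path has a single stage. As for position, on average the three forming and breaking bonds stand at 25% of their change in bond order at the transition state, and this is an early transition state.

Next, the electrons, atom by atom. O2 carries -0.57 e on O2 at the reactant end of the path and -0.49 e on O2 at the transition state. On the other side, O8 carries -0.40 e on O8 at the reactant end of the path and -0.44 e on O8 at the transition state.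

Now the costs. For all energies here, the level is ωB97M-V/def2-TZVP//B3LYP-D3(BJ)/def2-SVP in the gas phase, the energies are given in free energy (low modes after Grimme, 1 M) and a barrier is counted from the complex of the two partners, unless something else is named. On the bending question, the electronic distortion energy of partner B at B3LYP-D3(BJ)/def2-SVP in the gas phase, 10.1 kcal/mol, is smaller than that of partner A, 11.4 kcal/mol. Set against that bending is an electronic interaction energy of -30.9 kcal/mol between the two distorted partners at the transition state at B3LYP-D3(BJ)/def2-SVP in the gas phase. The step itself has a 5.2 kcal/mol barrier in free energy (low modes after Grimme, 1 M) above the complex of the two partners at ωB97M-V/def2-TZVP//B3LYP-D3(BJ)/def2-SVP in the gas phase. Where it ends: a reaction energy that comes to -38.6 kcal/mol in free energy (low modes after Grimme, 1 M) between the minima at the two ends of the path at ωB97M-V/def2-TZVP//B3LYP-D3(BJ)/def2-SVP in the gas phase.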